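`Cc1cc[c:1](-[c:5]2[n:2][o:8][c:9](=O)[o:4]2)o1`

Look at carbon C1 in this reaction, and at what sits on it and next to it: `Cc1cc[c:1](-[c:5]2[n:2][o:8][c:9](=O)[o:4]2)o1>>Cc1cc[c:1]([N:2]=[C:5]=[O:4])o1.O=[C:9]=[O:8]`. As drawn, from left to right, this step is a loss of carbon dioxide from a dioxazolone to an isocyanate (the Lossen type).

What does C1 carry? You have a carbon of the furan ring, bonded to the furan oxygen, and its one bond outside that ring goes to C5 of the dioxazolone. The methyl group stands on the other furan carbon beside that oxygen, and none of its bonds is on the list of changes.

Now turn to the second ring. It is a five-membered ring of two carbons, two oxygens and one nitrogen. Walk round it from C5 and you meet N2, O8, C9 and O4, and from O4 you are back at C5. As drawn, C5 has a double bond to N2, N2 has a single bond to O8, and C9 carries a carbonyl oxygen.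

Which bonds must change? Three bonds break: C1-C5, N2-O8 and C9-O4. The new bond is C1-N2, so the furan carbon now bears nitrogen in place of C5. How many atoms of the old ring stay with the furan? Three: N2, C5 and O4. C5-O4 rises to a double bond, which leaves C5 with double bonds to N2 and to O4: that is the isocyanate group. And the other two ring atoms? O8-C9 rises to a double bond, and C9, with O8 and its carbonyl oxygen, stands apart as carbon dioxide.

On geometries from B3LYP-D3(BJ)/def2-SVP throughout: electronic energies in the gas phase, with barriers from the reactant at its lowest located minimum. This step's barrier is 39.6 kcal/mol at B3LYP-D3(BJ)/def2-SVP and 35.8 kcal/mol at B3LYP-D3(BJ)/def2-TZVP: it moves by -3.8 kcal/mol. The class's own record, 132 steps computed alike: a median move of -3.9 kcal/mol, eight of ten from -4.5 kcal/mol to -3.1 kcal/mol: this step lies inside that span. A next step of this class computed alike: its barrier at B3LYP-D3(BJ)/def2-SVP plus the class's median, give or take 0.8 kcal/mol, is what to expect at B3LYP-D3(BJ)/def2-TZVP: it held in eight of ten or more of these steps. For this step the sum is 35.7 kcal/mol and the barrier at B3LYP-D3(BJ)/def2-TZVP 35.8 kcal/mol: 0.1 kcal/mol apart, within the allowance. On the same geometries the more reliable ωB97M-V/def2-TZVP gives this step a barrier of 43.3 kcal/mol.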